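Question: how high is the barrier for the exo cycloaddition of `ClC1=CC=CC1` with `CO/C=C/C=O`, and what does that number depend on?

Start from the drawn structures. In `Cl[C:2]1=[CH:9][CH:3]=[CH:1]C1` a five-membered ring holds two conjugated double bonds; C2 bears the chlorine, and C1 is the other terminus, next to the methylene group. In `CO/[CH:7]=[CH:4]/C=O` the double bond C4-C7 carries a methoxy group on C7 and an aldehyde group on C4. C2-C4 forms and C1-C7 forms, giving `CO[C@@H:7]1[C@@H:4](C=O)[C@:2]2(Cl)[CH:9]=[CH:3][C@H:1]1C2`, where the chlorine stands on a bridgehead. C2-C9, C3-C1 and C4-C7 each drop to a single bond, and C9-C3 rises to a double bond. The reacting atoms form a ring of six atoms at the transition state, which is exo with the enal s-cis.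

The forecaster reasoned that a cyclic diene locked planar should react fast. It reasoned that the methoxy group would blunt the electrophilicity of the alkene, and that the chlorine would slightly reduce the nucleophilicity of the diene. The exo orientation was expected to add a little to the barrier. For the reaction energy, the forecaster argued that trading two pi bonds for two sigma bonds should release much energy, but that the lost conjugation across the alkene and the new bicyclic frame would trim the release.

Now the convention: what follows is electronic energy at ωB97M-V/def2-TZVP on geometries from B3LYP-D3(BJ)/def2-SVP in the gas phase wherever nothing else is named, with each barrier counted from the separated molecules. The calculation gives a barrier of 21.8 kcal/mol in electronic energy above the separated molecules at ωB97M-V/def2-TZVP//B3LYP-D3(BJ)/def2-SVP in the gas phase. The blind forecast of 21.0 kcal/mol for the barrier in electronic energy above the separated molecules at ωB97M-V/def2-TZVP//B3LYP-D3(BJ)/def2-SVP in the gas phase was 0.8 kcal/mol too low, which counts as a hit. For the energy of the whole step, the blind forecast of -27.0 kcal/mol for the reaction energy in electronic energy between the separate, relaxed molecules of the two sides at ωB97M-V/def2-TZVP//B3LYP-D3(BJ)/def2-SVP in the gas phase was 4.0 kcal/mol too low.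

Next, the kind of energy. For the zero-point term, going from electronic energy to electronic energy with zero-point energy at B3LYP-D3(BJ)/def2-SVP in the gas phase raises the barrier, counted from the separated molecules, by 1.6 kcal/mol. Then going from electronic energy to enthalpy at B3LYP-D3(BJ)/def2-SVP in the gas phase moves the barrier, counted from the separated molecules, by 0.8 kcal/mol, which counts as about the same. With the harmonic treatment, going from electronic energy to free energy (harmonic, 1 atm) at B3LYP-D3(BJ)/def2-SVP in the gas phase raises the barrier, counted from the separated molecules, by 15.3 kcal/mol. The standard state is the agreed concentration or pressure at which every species is counted. At the molar standard state the saddle point stands at a barrier of 35.1 kcal/mol in free energy (harmonic, 1 M) above the separated molecules at ωB97M-V/def2-TZVP//B3LYP-D3(BJ)/def2-SVP in the gas phase. Treating the low modes after Grimme yields a barrier of 35.5 kcal/mol in free energy (low modes after Grimme, 1 M) above the separated molecules at ωB97M-V/def2-TZVP//B3LYP-D3(BJ)/def2-SVP in the gas phase.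

Finally, the starting point of the count. The two partners can form a complex, and from it the climb comes out as a barrier of 26.8 kcal/mol in electronic energy above the complex of the two partners at ωB97M-V/def2-TZVP//B3LYP-D3(BJ)/def2-SVP in the gas phase.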